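`CN(C=O)[C:7](C)=[O:5].[CH4:6]`

The question is which bonds change when methane adds to the acetyl carbonyl group of an acylated formamide, and how high the barrier of that step is. The reacting carbon C7 carries a methyl group and a nitrogen, and that nitrogen also carries a methyl group and a formyl group, as the drawn reaction has it: `CN(C=O)[C:7](C)=[O:5].[CH4:6]>>CN(C=O)[C:7](C)([OH:5])[CH3:6]`. In this step, as in every member of its class, a carbon-carbon bond forms, a hydrogen-oxygen bond forms, a carbon-hydrogen bond breaks and a carbon-oxygen double bond becomes a single bond; the members are steps that start from two molecules, all from a public data set and recomputed here. Of a structure only the changing bonds, and which of them have an atom in common, decide on membership; 10 non-hydrogen atoms is the largest member's size. In `C[C:7](=[O:5])N(C)C=O`, the nitrogen bears three groups, and the acetyl group is the one with the reacting atoms: C7 is its carbonyl carbon and O5 its carbonyl oxygen, joined to C7 by a double bond. The other reactant, `[CH4:6]`, is methane: C6 is its carbon, bonded to four hydrogens and to nothing else, and H6 is the hydrogen that reacts. C6-H6 breaks, and O5-H6 forms as a new bond. C7-C6 forms as a new bond as well, and C7-O5 drops to a single bond. At the saddle point, the reacting atoms C7, O5, H6 and C6 form a ring of four atoms. In the product, `CN(C=O)[C:7](C)([CH3:6])[OH:5]`, O5 and H6 are a hydroxyl group on C7, and C6 is a methyl group on C7. C7 now bears four single bonds: to that hydroxyl oxygen, to two methyl groups and to the nitrogen. B3LYP-D3(BJ)/def2-SVP for energies, geometries and harmonic frequencies alike, ideal gases at 298.15 K and 1 atm each; in this class two molecules meet at the saddle point, and barriers count from the separated molecules. To reach a free energy of activation the electronic barrier is corrected for zero-point energy, for thermal enthalpy and, through minus the temperature times its change, for entropy. +6.7 kcal/mol: that is the correction of this step, whose barrier is 79.5 kcal/mol in electronic energy and 86.2 kcal/mol in free energy. At the saddle point the two partners travel and tumble as one body; the free motion that is lost shows in the entropy term, +9.8 kcal/mol by itself. 86 steps counted for the class: a median correction of +9.3 kcal/mol, four in five between +7.4 kcal/mol and +10.7 kcal/mol; this step's correction lies under that range. An estimate for a further step of the class: its electronic barrier and 9.3 kcal/mol on top, give or take 1.9 kcal/mol; at least four counted steps in five bear that out. Applied here the rule yields 88.8 kcal/mol, the calculation 86.2 kcal/mol; that leaves 2.6 kcal/mol, which is outside the margin.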